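In the reaction `O=C(C(F)(F)F)[C:9]#[N+:5][S-:3].c1csc([CH:1]=[O:6])c1>>O=C(C(F)(F)F)[C:9]1=[N:5][S:3][O:6][C@H:1]1c1cccs1`, a trifluoroacetyl group sits on C9, the carbon end of the nitrile sulfide, and a thiophene ring, joined through the carbon next to its sulfur, sits on C1, the aldehyde carbon. As drawn, from left to right, this step is a 1,3-dipolar cycloaddition of a nitrile sulfide to a carbonyl group. This way round is one of two ways in which these two partners could add; calculation alone does not settle which way such partners take in an experiment. The first reactant, `O=C([C:9]#[N+:5][S-:3])C(F)(F)F`, is an open chain of three atoms: C9 is drawn with a triple bond to N5, N5 carries a formal positive charge, and S3, at the end of the chain, carries a formal negative charge. The carbonyl carbon of the trifluoroacetyl group is the atom bonded to C9, with the trifluoromethyl group one atom further out. The second reactant, `[O:6]=[CH:1]c1cccs1`, is the aldehyde of thiophene: C1 is drawn with a double bond to O6 and carries one hydrogen. The product, `O=C([C:9]1=[N:5][S:3][O:6][C@H:1]1c1cccs1)C(F)(F)F`, is a single molecule with a new five-membered ring, whose atoms run C9, N5, S3, O6, C1. Two bonds form: C9-C1 joins the carbon end of the nitrile sulfide to the aldehyde carbon, and S3-O6 joins its sulfur end to the aldehyde oxygen. No bond breaks outright. C1-O6 drops to a single bond, and C9-N5, triple on the left, is drawn double on the right. The formal charges on N5 and S3 are absent from the product as drawn. C1 is drawn as a stereocentre with one defined configuration, and the trifluoroacetyl group and the thiophene ring stand on neighbouring ring atoms, C9 and C1. In this class two molecules become one; both reaction energies are taken between the separate, relaxed molecules of the two sides, the reactant side's energy being taken off the product side's; energies, geometries and harmonic frequencies alike come from B3LYP-D3(BJ)/def2-SVP, gas phase. This step's reaction energy: -16.0 kcal/mol in electronic energy, -13.2 kcal/mol with zero-point energy; the correction is +2.8 kcal/mol. The correction is a change in zero-point energy, the energy that every vibration keeps even at absolute zero: one molecule made from two has more vibrations than the two had together. Taking every class together, over 22,029 computed steps in which two molecules become one, none larger than 28 non-hydrogen atoms, the correction has a median of +4.5 kcal/mol, and four in five lie between +3.4 kcal/mol and +5.6 kcal/mol; for a step whose class is not counted, that gives: electronic reaction energy plus 4.5 kcal/mol, margin 1.1 kcal/mol. That margin comes from the classes counted, most of them cycloadditions, and holds less often outside them. Within the class, over 63 counted steps, the correction has its median at +3.7 kcal/mol; +3.1 kcal/mol to +4.6 kcal/mol holds four of five; this step lies under that range. Knowing the class sharpens the estimate: add 3.7 kcal/mol to the electronic reaction energy of a further step to reach the one with zero-point energy, margin 0.9 kcal/mol, as far as that range reaches from the median; what the margin covers is the correction's spread, not the error of a reaction energy. For this step the coarser estimate is -11.5 kcal/mol, the computed value -13.2 kcal/mol: 1.7 kcal/mol away, outside the coarser rule's margin of 1.1 kcal/mol. The class's rule, worked likewise: -16.0 kcal/mol plus 3.7 kcal/mol gives -12.3 kcal/mol, 0.9 kcal/mol from the computed -13.2 kcal/mol, inside the class's margin of 0.9 kcal/mol; here the class's rule comes nearer; since the class's margin is the longer side of the class's range, a step beyond the end nearer the median can still lie inside that margin. On the same geometries the more reliable ωB97M-V/def2-TZVP gives this step an electronic reaction energy of -30.6 kcal/mol.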